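What changes in `[H]/N=[C:6](/C)[CH:1]=C.CC(N)[NH2:2]>>[H]/N=[C:6](/C)[NH:2]C(C)N.C=[CH2:1]`, which atoms take part, and how far and which way is the barrier of this step corrected, with what margin for a further step of the same kind?

This step is classed by the bonds that change in it: a carbon-hydrogen bond forms, a carbon-nitrogen bond forms, a carbon-carbon bond breaks and a hydrogen-nitrogen bond breaks; the other members are steps that start from two molecules, taken from a public data set and computed anew, that share this pattern. Membership goes by the changing bonds and by which of them share an atom, not by what else the molecules bear; the largest member has 10 non-hydrogen atoms.

In the imine `[H]/N=[C:6](/C)[CH:1]=C`, C6 carries a methyl group and a double bond to a nitrogen that bears one hydrogen, and its third neighbour is C1. C1 is a vinyl carbon: it bears one hydrogen and a double bond to a methylene end. The partner `CC(N)[NH2:2]` is a diamine: N2 is the nitrogen of one amino group and carries two hydrogens, of which H2 is one. The carbon next to N2 bears a methyl group, a hydrogen and another amino group. Between the two molecules, N2-H2 breaks and H2-C1 forms, while C6-C1 breaks and N2-C6 forms. At the saddle point the reacting atoms N2, H2, C1 and C6 form a ring of four atoms. New in `[H]/N=[C:6](/C)[NH:2]C(C)N` is N2-C6: C6 now bears N2 in place of C1, and N2 is left with one hydrogen. New in ethene, `C=[CH2:1]`, is H2-C1: C1 now bears two hydrogens.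

B3LYP-D3(BJ)/def2-SVP, gas phase, for energies, geometries and harmonic frequencies alike; in this class two molecules meet at the saddle point, and both barriers count from the separated molecules. No vibration is ever at rest; what all of them keep at absolute zero is the zero-point energy, and its change enters the barrier. A correction of -1.9 kcal/mol leads from this step's barrier of 71.4 kcal/mol in electronic energy to 69.5 kcal/mol with zero-point energy. Over 88 counted steps of the class: a median correction of -1.9 kcal/mol, -2.9 kcal/mol to -0.5 kcal/mol for four in five; this step's correction lies inside that range. With only the electronic barrier of a further step in hand: take off 1.9 kcal/mol, keep 1.4 kcal/mol as margin; at least four of five counted steps lay inside. On this step the rule predicts 69.5 kcal/mol, the calculation finds 69.5 kcal/mol, 0.0 kcal/mol away, inside the margin.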